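What does the step `[H]/N=[C:3](\C)[N:5](N)/[C:4](C)=[N:9]/C>>[H]/N=[C:3](\C)[N:9](C)/[C:4](C)=[N:5]/N` make and break, and what does its barrier come to in two kinds of calculation on one set of geometries? C3-N9 has to be made and N5-C3 has to be broken. A carbon-nitrogen bond forms, a carbon-nitrogen bond breaks, a carbon-nitrogen single bond becomes a double bond and a carbon-nitrogen double bond becomes a single bond: this step and the other members of its class, steps that start from one molecule, taken from two public data sets and computed anew, share this pattern of bonds. Membership goes by the changing bonds and by which of them share an atom, not by what else the molecule bears; the largest member has 9 non-hydrogen atoms.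

The reactant is one open-chain molecule with N5 at its centre. N5 carries an amino group and is singly bonded to C3 and to C4, three neighbours in all, none of them hydrogen. C3 carries a methyl group and a double bond to a nitrogen that bears one hydrogen. C4 carries a methyl group and a double bond to N9, and N9 bears a methyl group of its own. Along the chain, C3 and N9 stand three bonds apart, through N5 and C4. The carbon C3, with its methyl group and its doubly bonded nitrogen, changes its nitrogen partner in this step: it leaves N5 and ends on N9. At the saddle point C3, N5, C4 and N9 make up a ring of four atoms. N5-C4 rises to a double bond and C4-N9 drops to a single bond. In the product the new bond C3-N9 gives N9 three neighbours, C3, C4 and its methyl group, and N5 now bears the amino group and a double bond to C4.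

On geometries from B3LYP-D3(BJ)/def2-SVP throughout: electronic energies in the gas phase, with barriers from the minimum at the reactant end of the path. 42.7 kcal/mol at M06-2X/def2-TZVP, 40.7 kcal/mol at ωB97M-V/def2-TZVP: this step's barrier moves by -2.0 kcal/mol between the two. Among the 83 steps of its class computed alike the median move is -1.7 kcal/mol; between -2.7 kcal/mol and -1.2 kcal/mol lie eight of ten: this step lies inside that span. The barrier at M06-2X/def2-TZVP with the class's median added came within 1.0 kcal/mol of the barrier at ωB97M-V/def2-TZVP in eight of ten or more of these steps: allow for as much on a next step of the class. If nothing is added, this step's barrier at M06-2X/def2-TZVP is 2.0 kcal/mol off the one at ωB97M-V/def2-TZVP; adding the median gives 41.0 kcal/mol and leaves 0.3 kcal/mol: within the allowance. This step is itself among the 83 steps counted.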